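The case concerns a single step, drawn here with its reacting atoms labelled: `Fc1cccc([C@@H:3]2[CH:9]=[CH:5][O:4]2)c1>>Fc1cccc(/[CH:3]=[CH:9]/[CH:5]=[O:4])c1`. As drawn, from left to right, this step is a four-electron ring opening of a 2H-oxete.

The one substituent on the reacting atoms stands at C3: a phenyl ring bearing fluorine meta to the point of attachment. The fluorine sits on that aryl ring, and no reacting atom carries it directly. C3 also bears one hydrogen and is a stereocentre as drawn. It is the saturated carbon of the reactant's four-membered ring, which is made up of three carbons and one oxygen. Within that ring, C3 is bonded to O4 on one side and to C9 on the other. C9 and C5 each carry one hydrogen and are joined by the ring's double bond. C5 closes the ring through its bond to O4, which makes O4 the ring oxygen, flanked by C3 and C5.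

The two structures are isomers, with the same atoms on both sides of the arrow and one molecule on each side. Four bonds change among the labelled atoms. O4-C3 breaks, and this opens the ring. O4-C5 rises to a double bond. C9-C3 rises to a double bond. C5-C9 drops to a single bond.

The product, `[O:4]=[CH:5]/[CH:9]=[CH:3]/c1cccc(F)c1`, is an open-chain aldehyde. What is new in it is the carbonyl group at C5 and the carbon-carbon double bond between C3 and C9, drawn with the aryl group on C3 and the aldehyde carbon on C9 trans to each other.

On geometries from B3LYP-D3(BJ)/def2-SVP throughout: electronic energies in the gas phase, with barriers from the reactant at its lowest located minimum. 17.1 kcal/mol at B3LYP/def2-SVP, 17.1 kcal/mol at B3LYP-D3(BJ)/def2-SVP: this step's barrier moves by 0.0 kcal/mol between the two. The class's own record, 206 steps computed alike: a median move of -0.5 kcal/mol, eight of ten from -0.9 kcal/mol to 0.0 kcal/mol: this step lies at the upper edge of that span. Between B3LYP/def2-SVP and B3LYP-D3(BJ)/def2-SVP the class's median move is small, -0.5 kcal/mol: on a next step of this class computed alike it is the allowance that counts: 0.5 kcal/mol around the barrier at B3LYP/def2-SVP with the median added, as in eight of ten or more of these steps. For this step too the sum came within the allowance: 16.6 kcal/mol, 0.5 kcal/mol from its barrier at B3LYP-D3(BJ)/def2-SVP.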